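Looking at `N#Cc1cccc(C[S:5][O:3][CH2:6][C:1]#[CH:7])c1>>N#Cc1cccc(C[S@@:5]([CH:7]=[C:1]=[CH2:6])=[O:3])c1`, the forecaster reasoned that a weak, high-energy sulfenate linkage should give way to a sulfoxide.

The step drawn here, read from left to right, is a [2,3]-sigmatropic rearrangement of a propargylic sulfenate to an allenyl sulfoxide.

Which bonds change? In the drawn reactant, S5 carries the benzylic carbon and O3. O3 carries the methylene carbon C6, and C6 is joined to C1, which is triple-bonded to the terminal carbon C7. C7-S5 forms and C6-O3 breaks. C1-C6 rises to a double bond, O3-S5 rises to a double bond, and C7-C1 goes from triple to double. In the drawn product, S5 bears the benzylic carbon, O3 and C7, while C7, C1 and C6 make up the allene. The cyano group on the ring takes no part in these changes.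

How high should the barrier be? The forecaster reasoned that the cyclic array would be well organized. It expected the flexible sulfur-oxygen link in the ring to ease the climb as well.

Where should the transition state lie along the path? The forecaster judged the sulfoxide to be much more stable than the sulfenate ester. It concluded that the step should give off energy and that the transition state should therefore be early.

And the two bonds at that point? The forecaster pictured C6-O3 stretched moderately. It expected C7-S5 to be still well above its final length.

What kind of path does the calculation find? The path runs in one stage. The transition state holds S5, O3, C6, C1 and C7 in a ring of five atoms and carries a single imaginary frequency of 336i cm-1.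

The carbon-oxygen bond comes next. The reactant has C6-O3 measuring 1.43 Å at the reactant end of the path, and the saddle point has C6-O3 measuring 1.87 Å at the transition state. The forecast of 1.95 Å for C6-O3 was 0.08 Å too long, which counts as a hit.

Then the carbon-sulfur bond. On this side, the path finishes with C7-S5 measuring 1.83 Å at the product end of the path. The saddle point has C7-S5 measuring 2.37 Å at the transition state. The forecast of 2.45 Å for C7-S5 was 0.08 Å too long, which counts as a hit.

How far have the bonds come by then? For this question, bond orders are Wiberg bond orders in the IAO basis and charges are IAO charges, at B3LYP-D3(BJ)/def2-SVP. The saddle point has a bond order of 0.36 for C7-S5 at the transition state and a bond order of 0.50 for C6-O3. The three bonds around them stand at a bond order of 1.39 for C1-C6, a bond order of 1.13 for O3-S5 and a bond order of 2.41 for C7-C1. Sulfur and oxygen also carry charge. The reactant has a charge of -0.50 e on O3 at the reactant end of the path and a charge of 0.35 e on S5. The saddle point has a charge of -0.63 e on O3 at the transition state and a charge of 0.64 e on S5. C7-S5 has covered 43% of the way to its product bond order, and C6-O3 has covered 48% of the way to its product bond order. On average the two forming and breaking bonds stand at 45% of their change in bond order.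

Now the look of the transition state. The blind forecast that the transition state would be early does not hold: this is a central transition state. C6-O3 and C7-S5 are about equally far along at the transition state.

What remains is the energy of the step. What follows is electronic energy at ωB97M-V/def2-TZVP on geometries from B3LYP-D3(BJ)/def2-SVP in the gas phase wherever nothing else is named, with each barrier counted from the minimum at the reactant end of the path. The two ends of the path are separated by a reaction energy in electronic energy between the minima at the two ends of the path at ωB97M-V/def2-TZVP//B3LYP-D3(BJ)/def2-SVP in the gas phase that comes to -5.7 kcal/mol. The climb comes out as a barrier of 23.4 kcal/mol in electronic energy above the minimum at the reactant end of the path at ωB97M-V/def2-TZVP//B3LYP-D3(BJ)/def2-SVP in the gas phase. The blind forecast of 14.0 kcal/mol for the barrier in electronic energy above the minimum at the reactant end of the path at ωB97M-V/def2-TZVP//B3LYP-D3(BJ)/def2-SVP in the gas phase was 9.4 kcal/mol too low.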